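In `C[c:5]1nc[cH:4][n:1][n:2]1.CC[C:6]#[CH:3]>>CC[c:6]1[c:5](C)nc[cH:4][cH:3]1.[N:1]#[N:2]`, the bonds to be made are C5-C6 and C4-C3, and the bonds to be broken are C5-N2 and N1-C4. As drawn, from left to right, this step is a Diels-Alder reaction of a triazine or pyridazine with an alkyne in which dinitrogen leaves in the same kinetic step. From the saddle point the path followed at this level leads down to the aromatic ring and dinitrogen and passes the bicyclic adduct's geometry without stopping at a minimum. The molecule on the left is a six-membered ring of three nitrogen and three carbon atoms, and its one substituent is a methyl group on C5. N1 and N2 are neighbours in this ring. N1 is bonded to C4, which carries a hydrogen, and N2 is bonded to C5. C5 is also bonded to the unlabelled ring nitrogen, and that nitrogen reaches C4 through an unlabelled ring carbon that carries a hydrogen. The partner is a terminal alkyne of four carbon atoms, with C6-C3 as its triple bond: C3 carries a hydrogen, and C6 carries an ethyl group. The new ring in the product is a pyridine, six-membered, whose one nitrogen is the unlabelled ring nitrogen of the left-hand molecule. In that ring C5 bears the methyl group, C6 bears the ethyl group, and C3 and C4 bear one hydrogen each. N1 and N2 stand outside the ring as dinitrogen, joined by a triple bond. In this class two molecules meet at the saddle point; its barriers here are measured from the separated molecules, at B3LYP-D3(BJ)/def2-SVP, on that level's own geometries and harmonic frequencies, each gas ideal at 1 atm, 298.15 K. A free energy of activation holds more than the electronic barrier: the changes in zero-point energy and thermal enthalpy, and the entropy change times minus the temperature. In free energy the barrier of this step reads 35.5 kcal/mol, in electronic energy 21.1 kcal/mol: they differ by the correction, +14.4 kcal/mol. At the saddle point the two partners travel and tumble as one body; the free motion that is lost shows in the entropy term, +14.1 kcal/mol by itself. In the 40 steps counted for this class the median correction is +13.8 kcal/mol, four in five from +12.2 kcal/mol to +14.7 kcal/mol; this step's correction lies inside that range. The rule to carry over: electronic barrier plus 13.8 kcal/mol gives the barrier in free energy, within 1.6 kcal/mol for at least four in five counted steps. This step's own sum, 34.9 kcal/mol, misses the computed 35.5 kcal/mol by 0.6 kcal/mol: inside the margin.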